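`C/[N:1]=[CH:9]/[CH:7]=[CH:2]\[O:5][C:4](=O)C1OCCO1>>C[N:1](/[CH:9]=[CH:7]\[CH:2]=[O:5])[C:4](=O)C1OCCO1` and `C[Si](C)(C)C[C:4](=O)[O:5]/[CH:2]=[CH:7]\[CH:9]=[N:1]\C>>C[Si](C)(C)C[C:4](=O)[N:1](C)/[CH:9]=[CH:7]\[CH:2]=[O:5]`.

The pair shown is made of two reactions of a single class: from left to right as drawn, a 1,5-shift of an acyl group from oxygen to nitrogen each time.

Common to the 1,3-dioxolan-2-yl member, drawn first, and the (trimethylsilyl)methyl member, drawn second: the chain N1, C9, C7, C2, O5, a methyl group on N1, and the carbonyl carbon C4. On the left-hand side of each, C4 is bonded to O5, and the chain has double bonds between N1 and C9 and between C7 and C2: an imine at one end, an enol ester at the other. On the right-hand side, C4 is bonded to N1, giving an amide, and the chain ends in an aldehyde at C2. New on the right: N1-C4 forms, C9-C7 rises to a double bond, and C2-O5 rises to a double bond. Gone from the left: O5-C4 breaks, N1-C9 drops to a single bond, and C7-C2 drops to a single bond. The one changed group is the substituent on C4. In the 1,3-dioxolan-2-yl member it is a five-membered ring with two oxygens, joined to C4 through the ring carbon between them. In the (trimethylsilyl)methyl member it is a methylene carbon carrying a silicon with three methyl groups. On each side the group stands directly on C4, an atom whose bonds change; its attached atom is two bonds from O5 on the left and two bonds from N1 on the right.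

Neither the kind of energy nor the level changes: each number is an electronic reaction energy at B3LYP-D3(BJ)/def2-SVP; right-hand side less left-hand side, taken between the reactant and the product, each at its lowest located minimum: that is either member's reaction energy; in the solvent model no structure is relaxed again: reactants and products stand as optimised in the gas phase; reaction energies are ranked with their signs, the more negative being the lower, and not ranked at 1.0 kcal/mol or less apart.

In the gas phase the 1,3-dioxolan-2-yl member shows a reaction energy of -8.6 kcal/mol, the (trimethylsilyl)methyl member one of -6.1 kcal/mol; the 1,3-dioxolan-2-yl member's reaction energy is the lower of the two, by 2.5 kcal/mol.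

The reaction energies in a conductor-like polarizable continuum model of acetonitrile are -13.1 kcal/mol (the 1,3-dioxolan-2-yl member) and -9.7 kcal/mol (the (trimethylsilyl)methyl member): a difference of 3.4 kcal/mol, and the 1,3-dioxolan-2-yl member lies lower.

The difference, the (trimethylsilyl)methyl member's reaction energy less the 1,3-dioxolan-2-yl member's, is what a formal exchange would cost or give: the (trimethylsilyl)methyl member's reaction forwards together with the 1,3-dioxolan-2-yl member's backwards.

As the medium changes, the 1,3-dioxolan-2-yl member's reaction energy shifts by -4.5 kcal/mol, the (trimethylsilyl)methyl member's by -3.6 kcal/mol; with its sign, the difference is +2.5 kcal/mol before and +3.4 kcal/mol after the change, 0.9 kcal/mol apart.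

In this class, where 168 pairs of 147 reactions are counted, one reaction energy shifts by 2.0 kcal/mol and a pair's difference by 1.1 kcal/mol (median sizes); in eight pairs out of ten the difference changes by 2.2 kcal/mol at most; for the 107 pairs that can be ranked in the gas phase, the ranking in the conductor-like model of acetonitrile is the same in 82, reversed in 2 and too close to call in 23; this pair is part of that count.

If a further pair from the class is to be judged, no correction is applied: the difference in the gas phase is taken over in the conductor-like model of acetonitrile, and eight times out of ten that misses by 2.2 kcal/mol or less; the ranking is kept in 82 of 107 ranked pairs; the 1.1 kcal/mol of a difference compares with 2.0 kcal/mol for a reaction energy on its own: larger, though not double; the counts compare one setting with the other and give no verdict on the continuum model.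

This pair: a change of 0.9 kcal/mol in the difference, within the 2.2 kcal/mol that covers eight pairs in ten; the ranking is the same both times: the 1,3-dioxolan-2-yl member lies lower in the gas phase and in the conductor-like model of acetonitrile.

How often such an estimate holds was counted on some computed cases of the class; for further cases it may hold less often.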